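Student: When these two molecules join into a ring, where along the way does the energy peak, and how do the two new bonds stand at each end of the path?

Tutor: Let us begin at the reactant end, with the two partners still as drawn. One is `C/[N+:5]([CH2-:8])=[CH:1]\C#N`. Its nitrogen N5 carries a formal positive charge and a methyl group, and it holds two carbon neighbours that matter here. C8 is a methylene end with a formal negative charge, and C1 is the carbon that bears the cyano group. The other partner is `CS[C:2]#[C:6]C`, an alkyne whose carbon C2 carries the methylthio group and whose carbon C6 carries a methyl group. The product is `CS[C:2]1=[C:6](C)[CH2:8][N:5](C)[C@@H:1]1C#N`, a five-membered ring.

Reading one drawing against the other tells us which bonds have to change. C1-C2 forms, and C8-C6 forms, so the three-atom chain of C8, N5 and C1 is tied at its two ends to the two alkyne carbons. The triple bond of the alkyne is drawn as a double bond in the ring, and the N5-C1 double bond becomes a single bond.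

That leaves the questions you asked. How far apart are the carbon pairs where the bond changes start? Where does the transition state lie? How high is the barrier? What do the two new bonds look like at the product end?

Two conventions are needed for the answers. For everything about bonding, bond orders are Wiberg bond orders in the IAO basis and charges are IAO charges. For the energies, the level is B3LYP-D3(BJ)/def2-SVP in the gas phase and the energies are given in electronic energy, unless something else is named; a barrier is counted from the complex of the two partners.

Now look at the two gaps between the partners, C1 to C2 and C8 to C6, at the start of the stretch. The calculation finds that at 1% of the stretch of the path in which the bonds change the electronic energy at B3LYP-D3(BJ)/def2-SVP in the gas phase is 3.4 kcal/mol above the complex of the two partners, with C1-C2 at 2.83 Å (bond order 0.05), C8-C6 at 2.74 Å (0.06).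

Next, follow the energy to its top and ask where that top sits. In the computed path, the transition state comes at 28% of the stretch of the path in which the bonds change. As for its character, judged by how far the bond changes have come, the transition state is early. The height of this saddle point is a barrier of 6.2 kcal/mol in electronic energy above the complex of the two partners at B3LYP-D3(BJ)/def2-SVP in the gas phase. A second energy evaluation on the same geometries gives a barrier of 7.4 kcal/mol in electronic energy above the complex of the two partners at ωB97M-V/def2-TZVP//B3LYP-D3(BJ)/def2-SVP in the gas phase.

You may also ask whether any resting place interrupts the journey beyond the top. On that, the path runs in one stage. For each new bond there is a mark of its own progress: C1-C2 is half changed at 56% of the stretch of the path in which the bonds change, and C8-C6 is half changed at 44% of that stretch.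

Finally, turn to the product end and look again at the same two carbon pairs, now as members of the ring. There, at 97% of the stretch of the path in which the bonds change the electronic energy at B3LYP-D3(BJ)/def2-SVP in the gas phase is 44.9 kcal/mol below the complex of the two partners, with C1-C2 at 1.67 Å (bond order 0.89), C8-C6 at 1.54 Å (0.97).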